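Bonds to make, by label, in `C=C/[CH:7]=[N+:3](/C)[CH2-:2].CS[C:6]#[CH:1]>>C=C[C@H:7]1[N:3](C)[CH2:2][C:6](SC)=[CH:1]1`: C7-C1 and C2-C6, with none drawn as breaking.

The step drawn here, read from left to right, is a 1,3-dipolar cycloaddition of an azomethine ylide to an alkyne.

The ylide carries its formal charges on neighbouring atoms: plus on N3, minus on C2. N3 also bears a methyl group and is double-bonded to C7. C7 holds one hydrogen and a vinyl group, and C2 is a methylene end with two hydrogens. In the alkyne, C6 bears a methylthio group through sulfur, and C1 is the terminal carbon with one hydrogen. The regiochemistry as drawn: C7-C1 puts the hydrogen-bearing end of the alkyne on the vinyl-bearing carbon, and C2-C6 puts the methylene end of the ylide on the sulfur-bearing carbon. The product is a neutral dihydropyrrole, a ring of five atoms running N3, C2, C6, C1, C7, with both formal charges gone. C7-N3 drops to a single bond. C1-C6, a triple bond in the alkyne, is a double bond in the ring. C7 is a stereocentre in the product, drawn as one configuration.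

All energies are electronic energies in the gas phase; reaction energies are differences between the separate, relaxed molecules of the two sides; the two levels differ in how the energy is computed, not in the structures: the geometries are those of B3LYP-D3(BJ)/def2-SVP.

From B3LYP-D3(BJ)/def2-SVP to B3LYP-D3(BJ)/def2-TZVP this step's reaction energy goes from -80.0 kcal/mol to -72.6 kcal/mol; that is a shift of +7.4 kcal/mol.

Within the class, over 482 counted steps, the median shift is +7.2 kcal/mol, with eight of ten between +5.8 kcal/mol and +8.2 kcal/mol; this step, one of those counted, lies inside that span.

On a further step of the class, add 7.2 kcal/mol to the value at B3LYP-D3(BJ)/def2-SVP, and the result estimates that step's reaction energy at B3LYP-D3(BJ)/def2-TZVP; 1.4 kcal/mol is the margin, as far as that span reaches from the median; the margin tells how well the one level can stand in for the other in this class, not how accurate either is.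

For this step the rule yields -80.0 kcal/mol plus 7.2 kcal/mol, that is -72.8 kcal/mol, where B3LYP-D3(BJ)/def2-TZVP gives -72.6 kcal/mol; the two values lie 0.2 kcal/mol apart, inside the margin. With the geometries unchanged, a better level, ωB97M-V/def2-TZVP, gives this step a reaction energy of -84.7 kcal/mol.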